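`CC(=O)[CH:8]1[CH:9]2[O:5][C:4]21C`

The bonds that have to be made and broken, C4-C8, C9-O5, C8-C9 and C4-O5, all stand in the drawn step `CC(=O)[CH:8]1[CH:9]2[O:5][C:4]21C>>CC(=O)/[CH:8]=[CH:9]/[C:4](C)=[O:5]`. The steps of one class all share one pattern of changing bonds between the same elements; in this step a carbon-carbon bond breaks, a carbon-oxygen bond breaks, a carbon-carbon single bond becomes a double bond and a carbon-oxygen single bond becomes a double bond; the members are steps that start from one molecule, taken from two public data sets and computed anew. Membership goes by the changing bonds and by which of them share an atom, not by what else the molecule bears; the largest member has 9 non-hydrogen atoms. The reactant `CC(=O)[CH:8]1[CH:9]2[O:5][C:4]21C` is a fused bicycle. A three-membered carbon ring of C4, C8 and C9 shares the atoms C4 and C9 with a three-membered epoxide ring of C4, C9 and O5. C4 carries a methyl group and bears no hydrogen, C9 carries one hydrogen, and C8 carries one hydrogen and an acetyl group, whose carbonyl lies outside both rings. O5 is bonded to C4 and C9 alone, and C8 is joined to C4 and C9 within the carbon ring. C4-C8 breaks, and the carbon ring opens. C9-O5 breaks in the same step, and the epoxide ring opens. C8-C9 rises to a double bond, and C4-O5 rises to a double bond. The product `CC(=O)/[CH:8]=[CH:9]/[C:4](C)=[O:5]` is an open chain with no ring: its new features are the trans double bond between C8 and C9 and the carbonyl group of C4 and O5, and C8 and C9 now each bear one hydrogen and an acetyl group. Geometries from B3LYP-D3(BJ)/def2-SVP; on them electronic energies in the gas phase, barriers from the minimum at the reactant end of the path. 16.1 kcal/mol at B3LYP-D3(BJ)/def2-SVP, 19.9 kcal/mol at ωB97M-V/def2-TZVP: this step's barrier moves by +3.8 kcal/mol between the two. Among the 99 steps of its class computed alike the median move is +3.8 kcal/mol; between +1.7 kcal/mol and +5.4 kcal/mol lie eight of ten: this step lies inside that span. What carries over to a next step computed alike is the barrier at B3LYP-D3(BJ)/def2-SVP plus the class's median, with an allowance of 2.1 kcal/mol, as an estimate of the barrier at ωB97M-V/def2-TZVP: it held in eight of ten or more of these steps. With nothing added this step's barriers at B3LYP-D3(BJ)/def2-SVP and at ωB97M-V/def2-TZVP lie 3.8 kcal/mol apart; the class's median added gives a sum of 19.9 kcal/mol, 0.0 kcal/mol away: within the allowance. The 99 steps counted include this step.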